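The bonds first, and the step they belong to: `C[C:1](c1ccoc1C1=CN2CCC1CC2)=[O:2].[RuH:4]<-1<-2<-3<-4<-5<-6([N](S(=O)(C)=O)CC[NH2:3]6)<-[cH]6[cH]1[cH]5[cH]2[cH]3[cH]46>>C[C@H:1](c1ccoc1C1=CN2CCC1CC2)[OH:2].[Ru:4]<-1<-2<-3<-4<-56([N](CC[NH:3]6)S(=O)(=O)C)<-[cH]6[cH]1[cH]2[cH]5[cH]3[cH]64`. In the drawing C1-H4 and O2-H3 form while Ru4-H4 and N3-H3 break. What happens here is the reduction of a carbonyl group by a ruthenium hydride and the amine bound beside it. Reading the left side for my notes, H4 sits on the metal as the hydride, and H3 sits on N3 as the proton that will travel. OrbMol v2 (a neural network potential) provided both geometries and energies. At the start Ru4 holds benzene and a mesylated ethylenediamine. N3 is the amine end of that chelate, with H3 and a further hydrogen that stays in place, and the Ru4-N3 bond survives the whole step. The partner is a ketone: C1 is its carbonyl carbon, with a methyl group on one side and a furan ring on the other. Beside that position the furan carries a bridged bicyclic amine, attached at a carbon of its ring double bond. Neither the furan nor the bicyclic amine changes a bond in the drawing. On the right, C1 is the carbon of a secondary alcohol with its configuration drawn, and N3 is an amido nitrogen on Ru4 with its remaining hydrogen.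

What the drawing leaves open: do the ketone and the ruthenium complex sit apart at the ends of the step? Where does the furan on C1 go relative to the benzene on Ru4? Do H4 and H3 cross together, or does one go first? What does the crossing cost, and where does it end in energy?

The two drawn molecules make up one complex at the start and at the end. No bond lengths are given for the start and the end, as too few were checked. In the arrangement computed, the aromatic ring on C1 points away from the ring ligand of Ru4.

Hydride side: at the saddle point Ru4-H4 is 1.92 Å, and at the saddle point C1-H4 measures 1.22 Å. Proton side: at the transition state N3-H3 is 1.20 Å, and O2-H3 is 1.30 Å at the saddle point. At the transition state the angle Ru4-H4-C1 comes to 152°, and the angle N3-H3-O2 measures 167° at the transition state. For the atoms that stay bonded, at the transition state O2-C1 comes to 1.33 Å, and Ru4-N3 is 2.08 Å in the transition structure. The hydride still bridges metal and carbon at the transition state, nearer to carbon, while the proton is on the move. A stop on the way, at an ion pair in which only the hydride has moved, is not ruled out by this method, and it would mean a second saddle point.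

OrbMol v2 was fitted to ωB97M-V/def2-TZVPD, and a small network taught at that level on like steps corrected the electronic energies. Now for the energy side of these notes. Barriers are counted from the starting form, in gas-phase electronic energy. The crossing takes a climb of 23.2 kcal/mol to the saddle point. A single arrangement and conformer of the partners was followed, and a lower one may exist. Counted from the start, the final form is 8.7 kcal/mol higher. Electronic energies hold no zero-point energy, and a hydrogen moves in this step. Only this one step of the cycle was calculated.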